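Student: If I quote a barrier for this sulfur rearrangement, how far does the number depend on the level I name with it?

Tutor: Begin with the ring of atoms in which the bonds change. In `c1ccc([C:6]([S:2][CH2:3][CH:1]=[CH2:4])=[CH2:7])cc1` follow the chain C7, C6, S2, C3, C1, C4: six atoms in a row, with a double bond at each end of the chain and the sulfur in the middle. C7 and C4 are the two methylene ends. When they meet, C7-C4 forms and S2-C3 breaks. Around them the drawn bonds change places: C6-S2 rises to a double bond, C3-C1 rises to a double bond, C7-C6 drops to a single bond, and C1-C4 drops to a single bond. The product is `c1ccc([C:6](=[S:2])[CH2:7][CH2:4][CH:1]=[CH2:3])cc1`, with the phenyl group still on C6, which now carries the sulfur by a double bond. At the saddle point the reacting atoms form a ring of six atoms, and its shape is a boat.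

The saddle point and the minima on both sides were optimised at B3LYP-D3(BJ)/def2-SVP. Every other level enters as a single point on those geometries. What is open, then? How high is the barrier at the geometry's own level, and what does each of the other levels give for the same step? What does each give for the reaction energy?

One convention before any energy: barriers are counted from the reactant at its lowest located minimum; unless something else is named they are given in electronic energy, in the gas phase, at B3LYP-D3(BJ)/def2-SVP.

For the barriers, on the geometries optimised at B3LYP-D3(BJ)/def2-SVP, the saddle point's and those of the minima on both sides, the barrier in electronic energy above the reactant at its lowest located minimum in the gas phase comes to 23.9 kcal/mol at B3LYP-D3(BJ)/def2-SVP, 24.2 kcal/mol at B3LYP/6-31G(d), 29.1 kcal/mol at M06-2X/6-311+G(d,p), 30.1 kcal/mol at M06-2X/def2-TZVP and 25.8 kcal/mol at PBE0-D3(BJ)/def2-SVP.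

Now the reaction energies, in the same order of levels. The geometry's own level yields a reaction energy in electronic energy between the separate, relaxed molecules of the two sides at B3LYP-D3(BJ)/def2-SVP in the gas phase that comes to -4.9 kcal/mol. Next comes a reaction energy in electronic energy between the separate, relaxed molecules of the two sides at B3LYP/6-31G(d)//B3LYP-D3(BJ)/def2-SVP in the gas phase that comes to -7.9 kcal/mol. Then there is a reaction energy in electronic energy between the separate, relaxed molecules of the two sides at M06-2X/6-311+G(d,p)//B3LYP-D3(BJ)/def2-SVP in the gas phase that comes to -3.0 kcal/mol. After it stands a reaction energy in electronic energy between the separate, relaxed molecules of the two sides at M06-2X/def2-TZVP//B3LYP-D3(BJ)/def2-SVP in the gas phase that comes to -2.0 kcal/mol. The list closes with a reaction energy in electronic energy between the separate, relaxed molecules of the two sides at PBE0-D3(BJ)/def2-SVP//B3LYP-D3(BJ)/def2-SVP in the gas phase that comes to -5.4 kcal/mol.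

That leaves your question itself, the shifts of the barrier against the geometry's own level. In electronic energy in the gas phase, the change from B3LYP-D3(BJ)/def2-SVP to B3LYP/6-31G(d)//B3LYP-D3(BJ)/def2-SVP moves the barrier, counted from the reactant at its lowest located minimum, by 0.2 kcal/mol, which counts as about the same. In electronic energy in the gas phase, the change from B3LYP-D3(BJ)/def2-SVP to M06-2X/6-311+G(d,p)//B3LYP-D3(BJ)/def2-SVP raises the barrier, counted from the reactant at its lowest located minimum, by 5.1 kcal/mol. In electronic energy in the gas phase, the change from B3LYP-D3(BJ)/def2-SVP to M06-2X/def2-TZVP//B3LYP-D3(BJ)/def2-SVP raises the barrier, counted from the reactant at its lowest located minimum, by 6.1 kcal/mol. In electronic energy in the gas phase, the change from B3LYP-D3(BJ)/def2-SVP to PBE0-D3(BJ)/def2-SVP//B3LYP-D3(BJ)/def2-SVP raises the barrier, counted from the reactant at its lowest located minimum, by 1.9 kcal/mol.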